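Take a look at the groups on and next to the reacting atoms in `CC(=O)OCc1cccc[c:8]1[N+:9]#[C-:6]>>CC(=O)OCc1cccc[c:8]1[C:6]#[N:9]`. The step drawn here, read from left to right, is a rearrangement of an isocyanide to a nitrile.

What do you see on the left? You see a benzene ring with two substituents on neighbouring ring carbons. One of those ring carbons is C8, and it bears N9. The ring carbon next to C8 bears a methylene group. Follow that substituent outward and you meet the methylene carbon, then an oxygen, then a carbonyl carbon with its double-bonded oxygen and a methyl group. That is an ester group, an acetate, joined to the ring through the methylene carbon.

Now look at the reacting group itself. What is bonded to what? N9 has two neighbours: C8 through a single bond and C6 through a triple bond. C6 is the terminal atom of the group, and N9 is the atom that links it to the ring. As drawn, N9 carries a formal positive charge and C6 a formal negative charge.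

Which bonds change? One bond forms and one breaks, and both of them involve the ring carbon C8. C8-C6 forms, a new bond from the ring to the terminal carbon. C8-N9 breaks, and with it the link from the ring to nitrogen is lost. The ester group, its methylene carbon and the remaining ring atoms carry no labels, and each of their bonds is the same on both sides of the arrow.

What is new in the product? C8 now bears a cyano group, right next to the ring carbon with the methylene group. C6 is the atom on the ring, N9 is the terminal atom of the triple bond, and neither carries a formal charge.

In this class one molecule passes through the saddle point; level, geometries and harmonic frequencies: B3LYP-D3(BJ)/def2-SVP; an ideal gas, 298.15 K, 1 atm; barriers count from the reactant at its lowest located minimum. Added here are the changes in zero-point energy and thermal enthalpy and the entropy term, which is minus the temperature times the change in entropy. The barrier goes from 41.8 kcal/mol in electronic energy to 40.5 kcal/mol in free energy: by -1.3 kcal/mol. 192 reactions counted for the class: a median correction of -1.5 kcal/mol, four in five between -1.9 kcal/mol and -1.3 kcal/mol; here it lies at the upper end of that range. Taking 1.5 kcal/mol off the electronic barrier of each of these reactions gave the one in free energy to within 0.4 kcal/mol in at least four cases in five: the margin to keep. What the median correction gives here, 40.3 kcal/mol, misses the computed 40.5 kcal/mol by 0.2 kcal/mol: inside the margin.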